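The question is what the step `COC[C@@H:3]([CH3:1])[O:8][C:2](SC)=[S:7]>>COC[CH:3]=[CH2:1].CS[C:2](=[O:8])[SH:7]` does to its bonds, and what barrier it has in two kinds of calculation, set among the other steps of its class.

The step drawn here, read from left to right, is a Chugaev elimination.

One bond has to be made and two broken: H1-S7 forms, while H1-C1 and C3-O8 break. Three other bonds change their order: C1-C3 rises to a double bond, O8-C2 rises to a double bond, and C2-S7 drops to a single bond.

The reactant is a single molecule, a xanthate ester. Its carbon C3 is a stereocentre and carries four different substituents: one hydrogen, the methyl carbon C1, a methoxymethyl group and the oxygen O8. O8 links C3 to the thiocarbonyl carbon C2. C2 bears three heteroatoms: O8, the doubly bonded sulfur S7 and the sulfur of a methylthio group. C1 carries three hydrogens, and H1 is one of them. In the reactant, the path from H1 to S7 runs through C1, C3, O8 and C2. At the saddle point, these reacting atoms form a ring of six atoms. The methoxy oxygen and the methylthio sulfur take part in none of the bond changes.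

Two molecules come out of the step. One is an ether with a new double bond between C1 and C3: C1 is now a terminal methylene, and C3 bears one hydrogen and the methoxymethyl group, so the stereocentre is gone. In the other, C2 is a carbonyl carbon with O8 as its oxygen, and S7 bears the former H1 as a new thiol group.

Geometries from B3LYP-D3(BJ)/def2-SVP; on them electronic energies in the gas phase, barriers from the reactant at its lowest located minimum.

47.0 kcal/mol at M06-2X/def2-TZVP, 45.8 kcal/mol at ωB97M-V/def2-TZVP: this step's barrier moves by -1.2 kcal/mol between the two.

Of its class 105 steps are computed alike: for them that move has a median of -1.6 kcal/mol, and eight of ten lie between -2.0 kcal/mol and -1.1 kcal/mol: this step lies inside that span.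

In eight of ten or more of these steps the class's median, added to the barrier at M06-2X/def2-TZVP, gave the barrier at ωB97M-V/def2-TZVP to within 0.5 kcal/mol: on a next step of the class computed alike allow for that much.

On this step itself 47.0 kcal/mol with the median added gives 45.4 kcal/mol, 0.4 kcal/mol from the 45.8 kcal/mol at ωB97M-V/def2-TZVP: within that allowance; with nothing added the two barriers lie 1.2 kcal/mol apart; this step is one of the 105 steps counted.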